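`N#C[C:1]1=[CH:6][CH2:2][CH2:3]1>>N#C[C:1]([CH:6]=[CH2:2])=[CH2:3]`

`CC(C)(C)[C:1]1=[CH:6][CH2:2][CH2:3]1>>CC(C)(C)[C:1]([CH:6]=[CH2:2])=[CH2:3]`

The two reactions shown share their class: either one, taken from left to right as drawn, is an electrocyclic ring opening of a cyclobutene. The cyano member and the tert-butyl member both have on the left-hand side a four-membered carbon ring with one double bond and one substituent, and on the right-hand side an open chain of four carbons with two double bonds. In the ring, the double bond joins C1 to C6, and the methylene carbons C2 and C3 complete the ring, with C2 bonded to C6 and C3 bonded to C1. Between the two sides of each reaction, C2-C3 breaks and the ring opens. C6-C1 drops to a single bond. C2-C6 rises to a double bond, and C1-C3 rises to a double bond, leaving C2 and C3 as the methylene ends of the chain. The one group changed from member to member is the cyano group of the cyano member, which is a tert-butyl group in the tert-butyl member. On both sides of each reaction this group stands directly on C1, an atom whose bonds change.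

The same structures, those optimised at B3LYP-D3(BJ)/def2-SVP, are used at both levels; right-hand side less left-hand side, taken between the reactant and the product, each at its lowest located minimum: that is either member's reaction energy; reaction energies are ranked with their signs, the more negative being the lower, and not ranked at 1.0 kcal/mol or less apart; the four reaction energies are electronic energies, computed for the gas phase. At B3LYP-D3(BJ)/def2-SVP the reaction energy of the cyano member is -8.5 kcal/mol and that of the tert-butyl member -4.6 kcal/mol; the difference comes to 3.9 kcal/mol, and the lower value belongs to the cyano member. Taken at ωB97M-V/def2-TZVP, the reaction energy is -7.1 kcal/mol in the cyano member's case and -3.3 kcal/mol in the tert-butyl member's; the two differ by 3.8 kcal/mol, with the cyano member the lower. Subtracting the cyano member's reaction energy from the tert-butyl member's gives the energy of a formal exchange: the tert-butyl member's reaction forwards, the cyano member's backwards. On going from B3LYP-D3(BJ)/def2-SVP to ωB97M-V/def2-TZVP the reaction energy of the cyano member shifts by +1.4 kcal/mol, the one of the tert-butyl member by +1.3 kcal/mol; with its sign, the difference is +3.9 kcal/mol before and +3.8 kcal/mol after the change, 0.1 kcal/mol apart. Within the class (177 counted pairs from 120 reactions), signs aside, the median is 3.1 kcal/mol for a reaction energy's shift and 0.7 kcal/mol for a difference's change, and 1.6 kcal/mol bounds the change in eight pairs out of ten; 114 pairs can be ranked at B3LYP-D3(BJ)/def2-SVP, and at ωB97M-V/def2-TZVP the ranking is unchanged in 95, reversed in none and lost, as too close, in 19; this pair is part of that count. If a further pair from the class is to be judged, carry the difference at B3LYP-D3(BJ)/def2-SVP over unchanged; eight times out of ten the difference at ωB97M-V/def2-TZVP lies within 1.6 kcal/mol of that; the ranking is kept in 95 of 114 ranked pairs; one reaction energy alone shifts by 3.1 kcal/mol in the median, at least double the 0.7 kcal/mol of a difference; the counts compare one setting with the other and give no verdict on either level. This pair's own difference changes by 0.1 kcal/mol between the two settings, within the rule's 1.6 kcal/mol; at B3LYP-D3(BJ)/def2-SVP as at ωB97M-V/def2-TZVP, the lower reaction energy belongs to the cyano member.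

How often such an estimate holds was counted on some computed cases of the class; for further cases it may hold less often.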